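Notes to self on `Nc1o[cH:3][n:8][cH:9]1>>Nc1[o+][cH:3][nH:8][c-:9]1`. Start from what is drawn. The reactant `Nc1[cH:9][n:8][cH:3]o1` is a five-membered ring holding one oxygen and one nitrogen, with an amino group on the ring carbon that sits between the oxygen and C9. C9 carries H9 and is bonded directly to the ring nitrogen N8. On its other side N8 is bonded to C3, which carries its own hydrogen and links on to the ring oxygen. N8 has no hydrogen in the reactant.

In the product `Nc1[c-:9][nH:8][cH:3][o+]1` that hydrogen has moved to the neighbouring atom. C9-H9 breaks and N8-H9 forms, all in the same step. As drawn, C9 ends up with a negative formal charge and the ring oxygen with a positive one; the amino group stays where it was. At the saddle point the reacting atoms C9, H9 and N8 form a ring of three atoms.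

The saddle point and the minima on both sides of it were optimised at B3LYP-D3(BJ)/def2-SVP; every other level is a single point on those geometries. Two questions to keep open. How high is the barrier for this shift of H9? How does the number move when the level changes?

Convention before any energy: what follows is electronic energy at B3LYP-D3(BJ)/def2-SVP in the gas phase wherever nothing else is named, with each barrier counted from the minimum at the reactant end of the path.

For the climb, the calculation gives the following: on the geometries optimised at B3LYP-D3(BJ)/def2-SVP, the saddle point's and those of the minima on both sides, the barrier in electronic energy above the minimum at the reactant end of the path in the gas phase comes to 89.9 kcal/mol at B3LYP-D3(BJ)/def2-SVP, 90.2 kcal/mol at M06-2X/def2-TZVP and 89.9 kcal/mol at ωB97M-V/def2-TZVP.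

Next, the energy between the two end points. At the geometry's own level the calculation gives a 48.5 kcal/mol reaction energy in electronic energy between the minima at the two ends of the path at B3LYP-D3(BJ)/def2-SVP in the gas phase. The next level in line gives a 48.1 kcal/mol reaction energy in electronic energy between the minima at the two ends of the path at M06-2X/def2-TZVP//B3LYP-D3(BJ)/def2-SVP in the gas phase. The third gives a 47.9 kcal/mol reaction energy in electronic energy between the minima at the two ends of the path at ωB97M-V/def2-TZVP//B3LYP-D3(BJ)/def2-SVP in the gas phase.

Now the shifts of the barrier against the geometry's own level, same order of levels. Going from B3LYP-D3(BJ)/def2-SVP to M06-2X/def2-TZVP//B3LYP-D3(BJ)/def2-SVP, in electronic energy in the gas phase, moves the barrier, counted from the minimum at the reactant end of the path, by 0.2 kcal/mol, which counts as about the same. Going from B3LYP-D3(BJ)/def2-SVP to ωB97M-V/def2-TZVP//B3LYP-D3(BJ)/def2-SVP, in electronic energy in the gas phase, moves the barrier, counted from the minimum at the reactant end of the path, by 0.0 kcal/mol, which counts as about the same.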